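`CC1(C[CH3:6])N=N1.O=[C:2]=[NH:7]`

Which bonds between C6, C2, N7 and H6 have to be made and broken in `CC1(C[CH3:6])N=N1.O=[C:2]=[NH:7]>>CC1(C[CH2:6][C:2](=O)[NH2:7])N=N1`? A carbon-carbon bond forms, a hydrogen-nitrogen bond forms, a carbon-hydrogen bond breaks and a carbon-nitrogen double bond becomes a single bond: this step and the other members of its class, steps that start from two molecules, taken from a public data set and computed anew, share this pattern of bonds. Of a structure only the changing bonds, and which of them have an atom in common, decide on membership; 10 non-hydrogen atoms is the largest member's size.

What are the two molecules? On the left of the arrow you have a three-membered ring of one carbon and two nitrogens, with a double bond between the nitrogens. Its ring carbon carries a methyl group and an ethyl group. C6 is the terminal carbon of that ethyl group, with three hydrogens on it, and H6 is one of those three. The partner is isocyanic acid: C2 stands between two double bonds, one to oxygen and one to N7, and N7 carries one hydrogen.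

What happens to H6? C6-H6 breaks and N7-H6 forms. What does C6 bond to in its place? C6-C2 forms, a new carbon-carbon bond, and C2-N7 drops to a single bond. At the saddle point C6, C2, N7 and H6 form a ring of four atoms. The product carries a primary amide at the end of a chain: C6 is now a methylene carbon bonded to C2, and C2 is a carbonyl carbon bearing N7, with its two hydrogens.

In this class two molecules meet at the saddle point; its barriers here are measured from the separated molecules, at B3LYP-D3(BJ)/def2-SVP, on that level's own geometries and harmonic frequencies, each gas ideal at 1 atm, 298.15 K. Three terms lead from the electronic barrier to the free energy of activation: zero-point energy, thermal enthalpy, and minus the temperature times the entropy, each as a change. This step's barrier: 65.3 kcal/mol in electronic energy, 74.8 kcal/mol in free energy; the correction is +9.5 kcal/mol. Two molecules become one unit at the saddle point, so free motion turns into vibration: the entropy term alone comes to +11.7 kcal/mol. Four in five of 75 counted steps of the class show a correction from +7.4 kcal/mol to +11.2 kcal/mol, median +9.0 kcal/mol; this step's correction lies inside that range. On a further step of the class add 9.0 kcal/mol to the electronic barrier and keep a margin of 2.2 kcal/mol: that held in at least four of five counted steps. The rule's answer for this step is 74.3 kcal/mol, the calculated barrier 74.8 kcal/mol; they part by 0.5 kcal/mol: inside the margin.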